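`Clc1cccc([C:7]2=[CH:4][C:3](=[O:5])[C:10](=[O:1])[O:6]2)c1>>Clc1cccc([C:7]([CH:4]=[C:3]=[O:5])=[O:6])c1.[C-:10]#[O+:1]`

`FC(F)[C:7]1=[CH:4][C:3](=[O:5])[C:10](=[O:1])[O:6]1>>FC(F)[C:7]([CH:4]=[C:3]=[O:5])=[O:6].[C-:10]#[O+:1]`

Each of the two reactions drawn here, read from left to right, is a loss of carbon monoxide from a furan-2,3-dione to an alpha-oxoketene.

Both reactions start from the same five-membered ring, made up of O6, C7, C4, C3 and C10. C3 carries the carbonyl oxygen O5, C10 carries the carbonyl oxygen O1, C4 carries one hydrogen, and a double bond joins C4 and C7. In the 3-chlorophenyl member and in the difluoromethyl member alike, two bonds break, O6-C10 and C10-C3, and no new bond forms. These two breaks open the ring and release C10 with O1 as carbon monoxide. In the open chain, O6-C7 rises to a double bond, C4-C7 drops to a single bond, and C3-C4 rises to a double bond; in the carbon monoxide, C10-O1 rises to a triple bond. C7 becomes a ketone carbon, and C3 becomes the ketene carbon, double-bonded to both C4 and O5. The one group that differs stands on C7. In the 3-chlorophenyl member it is a benzene ring with chlorine meta to the bond to C7; in the difluoromethyl member it is a carbon bearing two fluorine atoms and one hydrogen. C7 is an end of neither breaking bond, but it sits next to O6, an end of O6-C10. The alpha-oxoketene product keeps the group on C7.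

The geometries come from the gas phase for both media; either member's barrier starts from the reactant at its lowest located minimum; the barriers are told in electronic energy, all of them at B3LYP-D3(BJ)/def2-SVP; at 1.0 kcal/mol or less a gap counts as too close to call. In the gas phase the barrier is 28.0 kcal/mol for the 3-chlorophenyl member and 23.9 kcal/mol for the difluoromethyl member; between the two lies a gap of 4.1 kcal/mol, the difluoromethyl member being the lower. In a conductor-like polarizable continuum model of toluene the calculation gives 29.8 kcal/mol for the 3-chlorophenyl member and 25.4 kcal/mol for the difluoromethyl member: the difluoromethyl member has the lower one, by 4.4 kcal/mol. With the change of medium the 3-chlorophenyl member's barrier moves by +1.8 kcal/mol and the difluoromethyl member's by +1.5 kcal/mol; the difluoromethyl member's barrier less the 3-chlorophenyl member's makes a gap of -4.1 kcal/mol before the change and of -4.4 kcal/mol after, a move of 0.3 kcal/mol. Taking the counted pairs of the class together, 345 pairs of 238 reactions, a barrier's move has a median size of 1.6 kcal/mol, a gap's move one of 0.2 kcal/mol, and eight of ten gaps move by no more than 0.5 kcal/mol; of the 196 pairs whose gap is called in the gas phase, the order is kept in the conductor-like model of toluene by 185, turned round by none and too close to call for 11; this pair is among those counted. Should a further pair of this class come up, the gap in the gas phase carries over to the conductor-like model of toluene as it is, within 0.5 kcal/mol in eight cases of ten; the barriers themselves move at least twice as far: 1.6 kcal/mol in the median against 0.2 kcal/mol; the 0.5 kcal/mol comes from the spread of the gaps' moves and holds nothing of the error of the continuum model. The gap of this pair moves by 0.3 kcal/mol, which lies within the 0.5 kcal/mol of eight in ten; the order of the two holds, with the difluoromethyl member the lower in the gas phase as in the conductor-like model of toluene.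

How often such an estimate holds was counted on some computed cases of the class; for further cases it may hold less often.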